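`CO[C:1]1=[CH:9][CH:10]=[C:2](C)[CH2:4][S:7](=O)(=O)[CH2:8]1`

The bonds that have to be broken are C4-S7 and C8-S7, the two links that hold the sulfur atom S7 to carbon in the reaction `CO[C:1]1=[CH:9][CH:10]=[C:2](C)[CH2:4][S:7](=O)(=O)[CH2:8]1>>CO[C:1](/[CH:9]=[CH:10]\[C:2](C)=[CH2:4])=[CH2:8].O=[S:7]=O`. No new bond joins two atoms that stand apart in the drawn reactant; what is made on the carbon side is a new placing of the double bonds. The reactant `COC1=CC=C(C)CS(=O)(=O)C1` is a seven-membered ring of six carbon atoms and one sulfur atom. As drawn, from left to right, this step is a cheletropic loss of sulfur dioxide from a 2,7-dihydrothiepine 1,1-dioxide to a hexa-1,3,5-triene whose middle double bond is cis along the chain.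

Going round the ring from the sulfur atom, S7 is joined to C4, C4 to C2, C2 to C10, C10 to C9, C9 to C1, C1 to C8, and C8 back to S7. The drawn double bonds of the ring are C2-C10 and C9-C1. C2 carries a methyl group, C1 carries a methoxy group, and S7 carries two oxygen atoms, which it keeps as it leaves in `O=S=O`. What remains is the open chain `[CH2:4]=[C:2](C)/[CH:10]=[CH:9]\[C:1](=[CH2:8])OC`. Reading the drawing across the arrow, C4-C2 rises to a double bond, C1-C8 rises to a double bond and C10-C9 rises to a double bond, and C2-C10 drops to a single bond and C9-C1 drops to a single bond.

The two bonds at S7 differ in their surroundings: C4 is a methylene carbon next to the methyl-bearing C2, and C8 is a methylene carbon next to the methoxy-bearing C1. Three matters stay open from the drawing alone: where the transition state lies, how high it stands, and in what sequence the two carbon-sulfur bonds give way.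

Read every energy as electronic energy at B3LYP-D3(BJ)/def2-SVP in the gas phase unless the sentence names something else, and every barrier as measured from the minimum at the reactant end of the path. Charges are IAO charges and bond orders are Wiberg bond orders in the IAO basis.

Along the path, the atoms to watch are S7, C4 and C8. 1% of the way along the stretch of the path in which the bonds change the electronic energy at B3LYP-D3(BJ)/def2-SVP in the gas phase lies 4.9 kcal/mol above the minimum at the reactant end of the path; C4-S7 measures 1.93 Å (bond order 0.67), C8-S7 measures 1.84 Å (0.71).

Where does the transition state lie? The transition state lies at 51% of the stretch of the path in which the bonds change. The climb comes out as a 17.4 kcal/mol barrier in electronic energy above the minimum at the reactant end of the path at B3LYP-D3(BJ)/def2-SVP in the gas phase. Beside it stands a 32.6 kcal/mol barrier in electronic energy above the minimum at the reactant end of the path at ωB97M-V/def2-TZVP//B3LYP-D3(BJ)/def2-SVP in the gas phase.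

How far have the bond changes come at that saddle point? Judged by how far the bond changes have come at the transition state, 54% on average (under 40% early, over 60% late), the transition state is central; the per cent of the stretch says where it lies on the way, which is another measure.

Do C4-S7 and C8-S7 change together or one after the other? Along the path C4-S7 changes before C8-S7. Bond by bond, C4-S7 has made half of its change by 37% of the stretch of the path in which the bonds change, and C8-S7 has made half of its change by 59% of that stretch. At the transition state, C4-S7 is further along than C8-S7. As for its shape, the path has a single stage.

Further along, the distances from S7 to C4 and C8 are again the ones to read. 97% of the way along the stretch of the path in which the bonds change the electronic energy at B3LYP-D3(BJ)/def2-SVP in the gas phase lies 11.1 kcal/mol above the minimum at the reactant end of the path; C4-S7 measures 2.89 Å (bond order 0.03), C8-S7 measures 2.55 Å (0.16). The path goes on beyond the point at 97% of that stretch: the energy there is still 2.9 kcal/mol above the minimum at the product end of the path. The calculation gives a reaction energy of 8.2 kcal/mol in electronic energy between the minima at the two ends of the path at B3LYP-D3(BJ)/def2-SVP in the gas phase. On the same geometries the more reliable ωB97M-V/def2-TZVP gives this step a reaction energy of +18.3 kcal/mol.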